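`c1cc([C:7]2=[CH:2][C@@H:5]3CC[C@H:1]2[C:9]3=[O:4])ccn1`

A pyridine ring, joined through the carbon opposite its nitrogen, sits on the alkene carbon C7, and C7 is bonded to the ring-junction carbon C1; the ketone carbon C9 is held between C1 and C5, and each of these two junction carbons carries one hydrogen: `c1cc([C:7]2=[CH:2][C@@H:5]3CC[C@H:1]2[C:9]3=[O:4])ccn1>>[O+:4]#[C-:9].c1cc([C:7]2=[CH:1]CC[CH:5]=[CH:2]2)ccn1`. As drawn, from left to right, this step is a cheletropic loss of carbon monoxide from a cyclic ketone to a diene. The starting ketone, `[O:4]=[C:9]1[C@@H:1]2CC[C@H:5]1[CH:2]=[C:7]2c1ccncc1`, is bicyclic: a six-membered carbon ring spanned by a one-carbon carbonyl bridge. On the product side stand two molecules: carbon monoxide, `[C-:9]#[O+:4]`, and the diene `[CH:5]1=[CH:2][C:7](c2ccncc2)=[CH:1]CC1`, a single six-membered carbon ring with two double bonds and the pyridine ring as its substituent. Two bonds break, C5-C9 and C1-C9, and these are the two links that tie the bridge carbon to the ring. The whole carbonyl group departs, and the diene holds no oxygen. C9-O4 is drawn double in the ketone and triple in carbon monoxide, with a formal plus charge on O4 and a formal minus charge on C9. In the ring, C5-C2 rises to a double bond, C7-C1 rises to a double bond, and C2-C7 drops to a single bond. C1 and C5, the former junction carbons, are now the ends of the diene. The pyridine ring sits on C7, an inner carbon of the diene, and C2, the other inner carbon, carries a hydrogen. Energies, geometries and harmonic frequencies alike come from B3LYP-D3(BJ)/def2-SVP, gas phase; a reaction energy here is the product side's energy less the reactant side's, taken between the separate, relaxed molecules of the two sides; in this class one molecule becomes two; each species counts as an ideal gas at 1 atm, 298.15 K. A correction of -14.7 kcal/mol leads from this step's reaction energy of 11.5 kcal/mol in electronic energy to -3.2 kcal/mol in free energy. -12.1 kcal/mol is the entropy term by itself: splitting one molecule into two trades vibration for translation and rotation; the remaining -2.6 kcal/mol of the correction comes from zero-point energy and thermal enthalpy. Over 8,144 computed steps of every class in which one molecule becomes two (up to 24 non-hydrogen atoms), the median correction is -15.1 kcal/mol, four in five from -17.1 kcal/mol to -13.3 kcal/mol; so a step of no known class is estimated by its electronic reaction energy less 15.1 kcal/mol, with 2.0 kcal/mol as the margin. The margin is too narrow for some kinds of splitting, though, which take off about 18 kcal/mol. Narrowed to this class (454 counted steps) the median correction is -14.8 kcal/mol and four in five fall between -15.3 kcal/mol and -14.1 kcal/mol; this step lies inside that range. For a further step of the class: take 14.8 kcal/mol off its electronic reaction energy to obtain the one in free energy; margin 0.7 kcal/mol (how far that range reaches from its median); such a margin covers the correction alone and says nothing of how accurate either reaction energy is. For this step the count of molecules alone leads to -3.6 kcal/mol, the calculation to -3.2 kcal/mol: a gap of 0.4 kcal/mol, inside the count's margin of 2.0 kcal/mol. With the class known, 11.5 kcal/mol less 14.8 kcal/mol comes to -3.3 kcal/mol, which leaves 0.1 kcal/mol to the computed -3.2 kcal/mol, inside the class's margin of 0.7 kcal/mol; on this step the class's rule is the closer of the two.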